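Notes to self on this pair, structures first. For the methylthio member the reaction as drawn is `CC(=O)[N-:2]/[N+:8](C)=[N:1]/C(F)F.CS[C:5]#[CH:9]>>CS[C:5]1=[CH:9][N:1](C(F)F)[N:8](C)[N:2]1C(C)=O`. The three-nitrogen partner is `CC(=O)[N-:2]/[N+:8](C)=[N:1]/C(F)F`: N2 carries the acetyl group and the formal negative charge, N8 carries the methyl group and the formal positive charge, and N1 carries the difluoromethyl group. The alkyne `[CH:9]#[C:5]SC` has the methylthio group on C5 and a hydrogen on C9. In the chloro member the alkyne is `[CH:9]#[C:5]Cl`, with chlorine on C5, and everything else is identical. So the one change sits directly on an atom that gains a bond. N2-C5 forms and N1-C9 forms, and N1, N8, N2, C5 and C9 make up a ring of five atoms. The drawn double bond N1-N8 drops to a single bond, and the triple bond C5-C9 drops to a double bond.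

The forecaster reasoned that N2 would be the lead nucleophile toward C5. It reasoned that the alkyne should then act as an electron acceptor at C5. The forecaster thought a chloro group would be a clean inductive acceptor there. The forecaster expected the methylthio group to donate lone-pair density into the triple bond, and that donation should cancel part of the pull at C5. The forecaster expected the chloro member to have the lower barrier, and it guessed a definite size for the gap.

Energies now: energies are given in electronic energy at ωB97M-V/def2-TZVP//B3LYP-D3(BJ)/def2-SVP in the gas phase, unless something else is named, and a barrier is counted from the separated molecules. The blind forecast that the chloro member would have the lower barrier does not hold: the barrier in electronic energy above the separated molecules at ωB97M-V/def2-TZVP//B3LYP-D3(BJ)/def2-SVP in the gas phase for the methylthio member, 13.6 kcal/mol, is lower than that for the chloro member, 16.0 kcal/mol. As for the size of the gap, the blind forecast of 2.0 kcal/mol for the gap by which the chloro member would lie below the other, both barriers taken in electronic energy above the separated molecules at ωB97M-V/def2-TZVP//B3LYP-D3(BJ)/def2-SVP in the gas phase, came out 4.4 kcal/mol too large. In the calculation, the barrier in electronic energy above the separated molecules at ωB97M-V/def2-TZVP//B3LYP-D3(BJ)/def2-SVP in the gas phase of the methylthio member lies 2.4 kcal/mol below that of the chloro member.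

Next, the two saddle points, with one note on terms: by bond order is meant the Wiberg bond order in the IAO basis, by charge the IAO charge, at B3LYP-D3(BJ)/def2-SVP. The transition state is early in both members. The group stands on C5. The bond to ask about next is N2-C5. Here N2-C5 at the transition state of the chloro member, 2.32 Å, is shorter than that bond at the transition state of the methylthio member, 2.38 Å. At the other end of the alkyne, N1-C9 at the transition state of the methylthio member, 2.02 Å, is shorter than that bond at the transition state of the chloro member, 2.08 Å. Within each member, N2-C5 at the transition state of the chloro member, 2.32 Å, is longer than N1-C9, 2.08 Å. Likewise N2-C5 at the transition state of the methylthio member, 2.38 Å, is longer than N1-C9, 2.02 Å. By these lengths, the guess that the attack of N2 on C5 would lead does not hold in either member. On the substituted carbon itself, the charge on C5 at the transition state of the methylthio member, -0.21 e, is more negative than that at the transition state of the chloro member, -0.11 e. For the remaining reacting atoms, the two members are about the same in the charge on N1, the charge on N2 and the charge on C9, all at the transition state.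

Now the end of the step, the ring products `CSC1=CN(C(F)F)N(C)N1C(C)=O` and `CC(=O)N1C(Cl)=CN(C(F)F)N1C`. The reaction energy in electronic energy between the separate, relaxed molecules of the two sides at ωB97M-V/def2-TZVP//B3LYP-D3(BJ)/def2-SVP in the gas phase for the chloro member, -71.5 kcal/mol, is lower than that for the methylthio member, -68.9 kcal/mol. For a second look at the barriers, the barrier in electronic energy above the separated molecules at B3LYP-D3(BJ)/def2-SVP in the gas phase for the methylthio member, 6.2 kcal/mol, is lower than that for the chloro member, 8.7 kcal/mol.

Does the N1-C9 distance go along with the barrier here?

In this pair the lower barrier in electronic energy above the separated molecules at ωB97M-V/def2-TZVP//B3LYP-D3(BJ)/def2-SVP in the gas phase goes with the shorter N1-C9 distance at the transition state.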